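`O=[C:9]1[CH2:6][CH:1]=[CH:5][C@@H:4](c2c(F)c(F)c(F)c(F)c2F)[O:2]1>>O=[C:9]=[O:2].Fc1c(F)c(F)c(/[CH:4]=[CH:5]/[CH:1]=[CH2:6])c(F)c1F`

`N#Cc1ccc([C@@H:4]2[CH:5]=[CH:1][CH2:6][C:9](=O)[O:2]2)cc1>>N#Cc1ccc(/[CH:4]=[CH:5]/[CH:1]=[CH2:6])cc1.O=[C:9]=[O:2]`

The two reactions shown share their class: either one, taken from left to right as drawn, is a retro-hetero-Diels-Alder loss of carbon dioxide from a 3,6-dihydro-2-pyranone to a diene.

What stays the same in both reactions is the core of the left-hand side: a six-membered ring of C9, C6, C1, C5, C4 and O2, with a carbonyl oxygen on C9 and an aryl group on C4. The pentafluorophenyl member and the 4-cyanophenyl member each have this one molecule on the left-hand side. Each has two molecules on the right-hand side: carbon dioxide, made up of C9, O2 and the former carbonyl oxygen, and an open-chain diene running C4, C5, C1, C6, with a methylene end at C6. Two ring bonds are gone: C6-C9 breaks and C4-O2 breaks. C6-C1 rises to a double bond, and so does C5-C4. O2-C9 rises to a double bond as well. C1-C5, the double bond of the ring, drops to a single bond.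

The one group that is changed is the aryl group. In the pentafluorophenyl member it is a benzene ring with fluorine on all five free ring carbons. In the 4-cyanophenyl member it is a benzene ring with a cyano group on the carbon opposite the point of attachment. On the left-hand side this group sits directly on C4, an atom whose bonds change. On the right-hand side it sits on C4 again, at the end of the diene. The fluorine atoms and the cyano group stand further off, on the benzene ring.

For both members the reaction energy is taken between the separate, relaxed molecules of the two sides, right-hand side less left-hand side; the same structures, optimised at B3LYP-D3(BJ)/def2-SVP, are used for both kinds of energy, and the harmonic frequencies come from that level; a difference of 1.0 kcal/mol or less is too close to call; above that, the lower reaction energy is the more negative or less positive one; the four reaction energies are computed at B3LYP-D3(BJ)/def2-SVP for the gas phase; zero-point correction means adding, for each molecule, the energy that its harmonic vibrations keep at absolute zero.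

In electronic energy the pentafluorophenyl member shows a reaction energy of -3.5 kcal/mol, the 4-cyanophenyl member one of -4.7 kcal/mol; the 4-cyanophenyl member's reaction energy is the lower of the two, by 1.2 kcal/mol.

For the reaction energy in the zero-point-corrected energy the calculation returns -7.0 kcal/mol for the pentafluorophenyl member and -7.9 kcal/mol for the 4-cyanophenyl member; with a difference of 0.9 kcal/mol no lower member is named.

The 4-cyanophenyl member's reaction energy less the pentafluorophenyl member's equals the energy of an exchange on paper, in which the 4-cyanophenyl member's reaction runs forwards and the pentafluorophenyl member's backwards.

The pentafluorophenyl member's reaction energy shifts by -3.5 kcal/mol between electronic energy and the zero-point-corrected energy; the 4-cyanophenyl member's shifts by -3.2 kcal/mol; the difference between the two changes by 0.3 kcal/mol, from -1.2 kcal/mol to -0.9 kcal/mol.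

The count for this class covers 300 pairs built from 247 reactions: one reaction energy shifts by 3.7 kcal/mol and a pair's difference by 0.1 kcal/mol (median sizes); in eight pairs out of ten the difference changes by 0.3 kcal/mol at most; a lower member is named in electronic energy in 215 pairs; in the zero-point-corrected energy that member stays lower in 206, gives way in none, and the call is too close in 9; this pair was itself counted for the class.

Given a further pair from this class, carry the difference in electronic energy over unchanged; eight times out of ten the difference in the zero-point-corrected energy lies within 0.3 kcal/mol of that; the ranking is kept in 206 of 215 ranked pairs; for a single reaction energy the median shift is 3.7 kcal/mol: at least twice a difference's 0.1 kcal/mol; the accuracy of the harmonic treatment is not what these counts test.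

In this pair the difference changes by 0.3 kcal/mol, within the rule's 0.3 kcal/mol; the ranking that can be given in electronic energy, with the 4-cyanophenyl member lower, is too close to call in the zero-point-corrected energy.

How often such an estimate holds was counted on some computed cases of the class; for further cases it may hold less often.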